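`[Ni:2]([Cl:5])(<-[P:1](C(C)C)(C(C)C)C(C)C)[C@H:6]([CH2:3]c1ccccc1-c1nc(-c2ccc3oc(C)nc3c2)no1)C(OC)=O`

We begin with the groups next to Ni2 and put the step on the board: `[Ni:2]([Cl:5])(<-[P:1](C(C)C)(C(C)C)C(C)C)[C@H:6]([CH2:3]c1ccccc1-c1nc(-c2ccc3oc(C)nc3c2)no1)C(OC)=O>>[NiH:2]<-1(<-[P:1](C(C)C)(C(C)C)C(C)C)(<-[CH:3](=[CH:6]1C(=O)OC)c1c(-c2nc(no2)-c2cc3c(cc2)oc(n3)C)cccc1)[Cl:5]`

The ligands on Ni2 at the start include triisopropylphosphine and chloride. C6, also on Ni2, carries a methyl ester, and C3 next to it carries H3 and a benzene ring; that ring holds an oxadiazole, and the oxadiazole holds a methylbenzoxazole. The step is the loss of a beta hydrogen from a nickel alkyl to the metal. By the drawing, Ni2-H3 forms, and C3-H3 breaks; C3 joins Ni2 as part of the bound alkene. It is not drawn, but at the start H3 and C3 are already held by Ni2, an agostic contact. The neural network potential OrbMol v2 provided the geometries and energies. The complex was taken as a singlet throughout.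

The forecaster saw the drawing, the kind of step, the method and a note on the starting form, and no number. The forecaster took the metal as a neutral, square-planar nickel centre with the agostic C3-H3 bond in the fourth site, and reasoned that H3 had only a short slide from carbon to metal, which pointed to a low barrier. Chloride, a weak donor, was taken to lie roughly opposite H3, where the growing Ni2-H3 bond met no strong competitor, and its lone pairs were thought to keep the agostic start from being very deep. The phosphine was placed opposite C6, and that tense pairing of two strong donors was thought to ease as C6 became an alkene carbon. The ester on C6 was judged to steady the nickel-carbon bond at the start, as in an enolate, which added some cost, while the aryl group on C3 was credited with conjugation that helped both the end and the saddle point. The forecaster judged the ortho heteroaryl group mostly a spectator. Weighing a carbon-hydrogen bond and a metal-alkyl bond against a metal hydride and a side-on bond, the forecaster placed the end slightly uphill, and pictured a late saddle point with Ni2-H3 already near its final length.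

Now we turn to what the calculation gives, and we follow H3 first. Where does H3 sit along the way to the metal? Ni2-H3 is 1.60 Å at the start, 1.44 Å in the transition state and 1.43 Å at the end. For Ni2-H3 in the transition structure the forecast stood at 1.47 Å, 0.03 Å too long. Next we look at the bond it leaves. C3-H3 is 1.23 Å at the start, and no length is given for C3-H3 at the saddle point, where the method is less sure. We add the contacts around C3. Ni2-C3 is 2.11 Å at the start, and the angle C3-H3-Ni2 is 96° at the start. The alkene takes shape along C6-C3. At the start C6-C3 is 1.47 Å, at the saddle point 1.39 Å, at the end 1.36 Å. Then we check the other groups on Ni2 in turn. At the start Ni2-C6 is 1.92 Å, at the transition state 2.03 Å, and Ni2-P1 passes from 2.25 Å at the start to 2.18 Å in the transition structure and to 2.15 Å at the end. Ni2-Cl5 reads 2.22 Å at the saddle point, against 2.17 Å at the start and 2.24 Å at the end. We mark the final arrangement in the last corner of the board. At the start C6 stands across Ni2 from P1, at the end the former H3 from Cl5; forms with the ligands rearranged were not examined. At the end the two groups on the bound alkene stand on opposite sides of the double bond.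

The energies go up beside the distances. OrbMol v2 was fitted to ωB97M-V/def2-TZVPD, and a small network trained at that level on like steps corrected the electronic energies. We draw the energy axis next to the structures. The zero is the first minimum, with gas-phase electronic energy. We read off a barrier that comes to 4.9 kcal/mol. The barrier belongs to one initial conformer. The guess of 7.5 kcal/mol for the barrier came out 2.6 kcal/mol too high. The second minimum sits 2.6 kcal/mol above the first. The guess for the end minus the start, 3.0 kcal/mol, turned out 0.4 kcal/mol too high. In one direction, forward or back, the barrier lies near the error of the method, and electronic energies include no zero-point energy, and a hydrogen moves in this step. Just this one step of the cycle was computed.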